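`N#Cc1cccc([C@H:8]2[CH:6]=[CH:5][CH2:9][O:4][S@@:3]2=O)c1>>N#Cc1cccc(/[CH:8]=[CH:6]/[CH:5]=[CH2:9])c1.O=[S:3]=[O:4]`

`COC[C@@H:8]1[CH:6]=[CH:5][CH2:9][O:4][S@:3]1=O>>COC/[CH:8]=[CH:6]/[CH:5]=[CH2:9].O=[S:3]=[O:4]`

The two reactions shown share their class: either one, taken from left to right as drawn, is a retro-hetero-Diels-Alder loss of sulfur dioxide from a sultine to a diene.

One thing differs between the two structures: the group on C8, 3-cyanophenyl in the 3-cyanophenyl member and methoxymethyl in the methoxymethyl member. Left-hand side, both members: one molecule, a six-membered ring of C8, C6, C5, C9, O4 and S3, with a double bond between C6 and C5 and a further oxygen doubly bonded to S3 outside the ring. Right-hand side, both members: two molecules, an open-chain diene running C8, C6, C5, C9, and sulfur dioxide made of S3, O4 and that further oxygen. Two bonds are gone on the right: C8-S3 and C9-O4. With both gone the ring is open, S3 and O4 remain joined to each other, and the four carbons form the other molecule. No new bond links atoms that are apart on the left; the right has double bonds where the left has single ones. C8-C6 rises to a double bond, C5-C9 rises to a double bond, O4-S3 rises to a double bond, and C6-C5 drops to a single bond. The changed group sits directly on C8, an atom whose bonds change, on both sides: on the left C8 is the ring carbon bonded to S3, on the right it is the substituted end of the diene. In the 3-cyanophenyl member C8 bears a carbon of the benzene ring, and the cyano group stands at the meta position of that ring, away from C8. In the methoxymethyl member C8 bears a methylene carbon, and the ether oxygen and its methyl stand beyond it.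

Neither the level nor the medium changes: each number is a reaction energy at B3LYP-D3(BJ)/def2-SVP in the gas phase; two reaction energies within 1.0 kcal/mol of each other are too close to call; otherwise the more negative one is named as the lower; one definition serves both members: right-hand side less left-hand side, taken between the separate, relaxed molecules of the two sides; the structures of reactants and products were optimised once, at B3LYP-D3(BJ)/def2-SVP, and their harmonic frequencies come from that level too; in the free energies the temperature is 298.15 K and each molecule is an ideal gas at 1 atm; both reactions split one molecule into two; the entropy gained with the new free motion enters only the free energy, with a minus sign. In electronic energy the reaction energy of the 3-cyanophenyl member is 11.4 kcal/mol and that of the methoxymethyl member 15.2 kcal/mol: a difference of 3.8 kcal/mol, and the 3-cyanophenyl member lies lower. In free energy the 3-cyanophenyl member shows a reaction energy of -5.0 kcal/mol, the methoxymethyl member one of -1.7 kcal/mol: a difference of 3.3 kcal/mol, and the 3-cyanophenyl member lies lower. The difference, the methoxymethyl member's reaction energy less the 3-cyanophenyl member's, is itself a reaction energy: that of a formal exchange, the methoxymethyl member's reaction run forwards and the 3-cyanophenyl member's run backwards. The shifts from electronic energy to free energy are -16.4 kcal/mol (the 3-cyanophenyl member) and -16.9 kcal/mol (the methoxymethyl member); the difference reads +3.8 kcal/mol in electronic energy and +3.3 kcal/mol in free energy and so changes by 0.5 kcal/mol. From 221 reactions of this class 240 pairs were formed and counted: a reaction energy shifts by 16.3 kcal/mol in the median, a difference by 0.4 kcal/mol (sizes only); eight in ten differences change by 0.7 kcal/mol at most; ranking is possible in electronic energy for 132 pairs: in free energy the ranking comes out the same in 121, opposite in none, too close to call in 11; this pair was itself counted. For a pair of the class that was not counted, take the difference in free energy to be its value in electronic energy: within 0.7 kcal/mol of that value eight times out of ten; the ranking is kept in 121 of 132 ranked pairs; single reaction energies are shifted at least twice as much, 16.3 kcal/mol against 0.4 kcal/mol in the median; agreement between the two settings is counted; the accuracy of the harmonic treatment is a separate matter. In this pair the difference changes by 0.5 kcal/mol, within the rule's 0.7 kcal/mol; and the 3-cyanophenyl member keeps the lower reaction energy from electronic energy to free energy.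

How often such an estimate holds was counted on some computed cases of the class; for further cases it may hold less often.

Oxidised sulfur needs a larger basis than def2-SVP. B3LYP-D3(BJ)/def2-SVP puts the electronic reaction energies too high: on the same geometries ωB97M-V/def2-TZVP gives +6.1 kcal/mol for the 3-cyanophenyl member and +8.7 kcal/mol for the methoxymethyl member.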